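I start at the reactant end of the path, with two separate molecules and every drawn bond intact. The step as drawn is `N#Cc1cccc([C:5]#[N+:6][O-:9])c1.CO[C:1]#[C:8]C>>CO[c:1]1[c:5](-c2cccc(C#N)c2)[n:6][o:9][c:8]1C`. The step drawn here, read from left to right, is a 1,3-dipolar cycloaddition of a nitrile oxide to an alkyne.

I take the structures one at a time. The nitrile oxide is `N#Cc1cccc([C:5]#[N+:6][O-:9])c1`. C5 carries a triple bond to N6. N6 carries the positive formal charge and O9 the negative one. C5 is attached to a benzene ring, and that ring holds a cyano group in the meta position. That cyano group is drawn alike on both sides, so I set it aside. The alkyne is `CO[C:1]#[C:8]C`. C1 and C8 share the triple bond. C1 bears a methoxy group. C8 bears a methyl group.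

Now the connections. C5 must bond to C1. O9 must bond to C8. Those are the two new bonds, C5-C1 and O9-C8. Nothing breaks in the drawing. The product is `CO[c:1]1[c:5](-c2cccc(C#N)c2)[n:6][o:9][c:8]1C`. Its new ring holds five atoms: C1, C5, N6, O9 and C8. I check it by walking round: C1 to C5, C5 to N6, N6 to O9, O9 to C8, C8 back to C1. Good. The ring closes. The methoxy group stays on C1, the methyl group on C8, and the aryl group on C5.

The drawing takes me no further. From here I need numbers. The setting, unless another is named: electronic energy, B3LYP-D3(BJ)/def2-SVP, the gas phase, with a barrier measured from the complex of the two partners. The bond orders are of Wiberg's kind, in the IAO basis and the charges are IAO charges.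

Where does the transition state lie? The transition state lies at 22% of the stretch of the path in which the bonds change.

How high does it stand? The calculation arrives at a 19.7 kcal/mol barrier above the complex of the two partners, in electronic energy at B3LYP-D3(BJ)/def2-SVP in the gas phase. Beside it stands a 21.5 kcal/mol barrier above the complex of the two partners, in electronic energy at ωB97M-V/def2-TZVP//B3LYP-D3(BJ)/def2-SVP in the gas phase.

Is that transition state early or late? Early or late is judged here by the bond orders: on average the two forming bonds have come 19% of their way at the transition state (early under 40%, late over 60%), which makes it early; the place on the way, in per cent of the stretch, is a second measure.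

The path has a single stage. I commit to that and walk on.

Now I look at C5-C1 and O9-C8. 52% of the way along the stretch of the path in which the bonds change, the electronic energy at B3LYP-D3(BJ)/def2-SVP in the gas phase lies 2.8 kcal/mol above the complex of the two partners; C5-C1 measures 1.85 Å (bond order 0.73), O9-C8 measures 2.09 Å (0.52).

I stay with C5-C1 and O9-C8 and go on along the path. 97% of the way along that stretch, the energy lies at -59.6 kcal/mol; C5-C1 measures 1.51 Å (bond order 1.11), O9-C8 measures 1.47 Å (1.01).

At 97% of that stretch the path is not yet at its end: the energy there lies 16.2 kcal/mol above the minimum at the product end of the path. The calculation finds a reaction energy that comes to -75.8 kcal/mol between the minima at the two ends of the path, in electronic energy at B3LYP-D3(BJ)/def2-SVP in the gas phase.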